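`COC[C:3](COC)=[S+:1][O-:2].FC(F)(F)[C:7]#[CH:9]`

Read C3-C9 and O2-C7 off this scheme, the two bonds that have to be made here: `COC[C:3](COC)=[S+:1][O-:2].FC(F)(F)[C:7]#[CH:9]>>COC[C:3]1(COC)[S:1][O:2][C:7](C(F)(F)F)=[CH:9]1`. As drawn, from left to right, this step is a 1,3-dipolar cycloaddition of a sulfine (a thiocarbonyl oxide) to an alkyne.

Is anything broken? No atom parts company with its neighbour: every bond drawn on the left still joins the same two atoms on the right. Among the old bonds, what changes is the drawn order, and you find that at two places. C3-S1 drops to a single bond. C9-C7 drops to a double bond.

Now take each molecule in turn. What is on the left? The sulfine `COC[C:3](COC)=[S+:1][O-:2]` has a chain of three reacting atoms: C3, S1 and O2. C3 bears two methoxymethyl groups and a double bond to S1. S1 carries a formal plus charge and O2 a formal minus charge, and the molecule as a whole is neutral. Both sides draw S1 and O2 joined by one single bond.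

And the partner? The alkyne `[CH:9]#[C:7]C(F)(F)F` has three carbons, and its triple bond lies between C7 and C9. C7 bears the trifluoromethyl group, and C9 bears one hydrogen. The methoxymethyl groups and the trifluoromethyl group have no bond on the list of changes.

Which end goes to which carbon? C3 and O2, the two ends of the chain, each take one alkyne carbon, and S1, in the middle, takes no new partner. As drawn, C3 meets C9, the carbon with the hydrogen, and O2 meets C7, the carbon with the trifluoromethyl group.

What is new in the product `COC[C:3]1(COC)[CH:9]=[C:7](C(F)(F)F)[O:2][S:1]1`? It has a five-membered ring of C3, S1, O2, C7 and C9, closed by the two new bonds. C3 now has four single bonds, to S1, to C9 and to its two methoxymethyl groups. S1 and O2 bear no formal charge, and C7 now carries O2 beside its trifluoromethyl group.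

B3LYP-D3(BJ)/def2-SVP for energies, geometries and harmonic frequencies alike, ideal gases at 298.15 K and 1 atm each; in this class two molecules meet at the saddle point, and barriers count from the separated molecules. A Gibbs free energy of activation adds to the electronic barrier the changes in zero-point energy, thermal enthalpy and, times minus the temperature, entropy. In electronic energy 8.0 kcal/mol, in free energy 21.9 kcal/mol: this reaction's correction comes to +13.9 kcal/mol. The entropy term alone comes to +13.5 kcal/mol: at the saddle point two molecules move as one unit, and free motion has turned into vibration. Over 615 counted reactions of the class: a median of +13.8 kcal/mol, +12.6 kcal/mol to +15.3 kcal/mol for four in five; here it lies inside that range. Among these reactions a correction of +13.8 kcal/mol brought the electronic barrier to the one in free energy, within a margin of 1.5 kcal/mol, in at least four cases in five. Here: 21.8 kcal/mol by the sum, 21.9 kcal/mol by the calculation: 0.1 kcal/mol apart, inside the margin. A basis as small as def2-SVP describes oxidised sulfur poorly. This step's electronic barrier is better taken from ωB97M-V/def2-TZVP, which on the same geometries gives 18.1 kcal/mol.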